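Take the drawn reaction first: `CS(=O)(=O)[N:6]=[N+:1]=[N-:4].COC(=O)[C:8]#[C:3]C(F)(F)F>>COC(=O)[c:8]1[n:6](S(C)(=O)=O)[n:1][n:4][c:3]1C(F)(F)F`. A sulfonyl group sits on N6, at one end of the azide chain. N1 stands in the middle of that chain, and N4 is its free terminus. On the alkyne, C8 carries the ester group and C3 carries the trifluoromethyl group. As drawn, from left to right, this step is a 1,3-dipolar cycloaddition of an azide to an alkyne. Partner A is `CS(=O)(=O)[N:6]=[N+:1]=[N-:4]`, which bears N1, N4 and N6, and partner B is `COC(=O)[C:8]#[C:3]C(F)(F)F`, which bears C3 and C8. The product as drawn holds a five-membered ring. N6-C8 and N4-C3 are the two new bonds.

Structures alone give neither lengths nor energies, so what could be argued from them? The forecaster reasoned that the sulfonyl group on N6 would draw electron density from the internal nitrogen N1, and so mistook N4 for the nucleophilic end, which in an azide is the substituted nitrogen, here N6. It reasoned that the ester group would make C3 the natural site of attack and, probably wrongly, that the trifluoromethyl group on C3 would reinforce this; such a group usually directs a nucleophile to the far carbon, here C8. The forecaster expected N4-C3 to be shorter and further along in bond order than N6-C8 at the transition state. The forecaster argued that both partners would have to bend on the way to the ring. It judged that an imperfect orbital match between two electron-poor partners would keep the barrier up.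

Now to the saddle point: how far apart do the reacting atoms stand? The optimised structure has 2.19 Å for N6-C8 and 2.10 Å for N4-C3 at the transition state. On the N6-C8 side, the forecast of 2.34 Å for N6-C8 came out 0.15 Å too long, which counts as a hit. The forecast of 2.08 Å for N4-C3 came out 0.02 Å too short, which counts as a hit.

A distance is one witness, so how far has each bond come in its electronic structure? The bond orders are of Wiberg's kind, in the IAO basis and the charges are IAO charges, at B3LYP-D3(BJ)/def2-SVP. N6-C8 stands at 22% of its change in bond order at the transition state, and N4-C3 stands at 25% of its change in bond order. As for the balance between the two bonds, the blind forecast that N4-C3 would be further along than N6-C8 at the transition state does not hold: at the transition state, N4-C3 and N6-C8 are about equally far along. Where, then, does this point lie between reactant and product? This is an early transition state. The path runs in one stage.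

How high is the barrier, and how much does the answer depend on the method? Energies are given in electronic energy at ωB97M-V/def2-TZVP//B3LYP-D3(BJ)/def2-SVP in the gas phase and a barrier is counted from the separated molecules, unless something else is named. Level after level on the same structures (the saddle point and the minima on both sides, from B3LYP-D3(BJ)/def2-SVP), the barrier in electronic energy above the separated molecules in the gas phase reads 7.8 kcal/mol at B3LYP-D3(BJ)/def2-SVP, 13.7 kcal/mol at B3LYP-D3(BJ)/def2-TZVP, 13.1 kcal/mol at PBE0-D3(BJ)/def2-TZVP, 12.9 kcal/mol at ωB97X-D/def2-SVP and 15.4 kcal/mol at ωB97M-V/def2-TZVP. The blind forecast of 19.5 kcal/mol for the barrier in electronic energy above the separated molecules at ωB97M-V/def2-TZVP//B3LYP-D3(BJ)/def2-SVP in the gas phase came out 4.1 kcal/mol too high.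

What does it cost to bend each partner into shape, and what pays for it? The 22.0 kcal/mol of electronic energy to distort partner A, the 9.0 kcal/mol of electronic energy to distort partner B and the electronic interaction energy of -23.2 kcal/mol between them add up to the barrier of 7.8 kcal/mol in electronic energy above the separated molecules at B3LYP-D3(BJ)/def2-SVP in the gas phase. Which partner gives up electrons on the way? Partner A has given up 0.04 e of charge at the transition state, and partner B has taken up 0.04 e of charge at the transition state.

One question remains: where does the step end? The calculation closes the path with a reaction energy of -69.5 kcal/mol at ωB97M-V/def2-TZVP//B3LYP-D3(BJ)/def2-SVP in the gas phase, in electronic energy, between the separate, relaxed molecules of the two sides.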